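`CS[C:6](=[S:4])[O:8][CH2:9][CH2:3]C(F)(F)F`

Question: across six members that differ in the group on O8, how high is the barrier of this elimination, and which quantity at the transition state changes from member to member along with it?

The bonds change in a ring of six atoms, S4, C6, O8, C9, C3 and H3, as in `CS[C:6](=[S:4])[O:8][CH2:9][CH2:3]C(F)(F)F>>CS[C:6]([SH:4])=[O:8].FC(F)(F)[CH:3]=[CH2:9]`. One bond forms, H3-S4, and two break, H3-C3 and C9-O8. C3-C9 rises to a double bond, O8-C6 rises to a double bond, and C6-S4 drops to a single bond. The same six atoms make up the ring in every member, and S4 takes up H3 throughout. One product is common to all six, `CSC(=O)S`. The other is the alkene built on C3 and C9, and it carries whatever the member brought along.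

What differs lies outside the ring, on C3 and C9. Four members are open chains in which C9 is a methylene group and the variable group stands on C3: the trifluoromethyl group in the 3,3,3-trifluoropropyl member `CS[C:6](=[S:4])[O:8][CH2:9][CH2:3]C(F)(F)F`, the chloromethyl group in the 3-chloropropyl member `CS[C:6](=[S:4])[O:8][CH2:9][CH2:3]CCl`, an ethenyl group in the but-3-enyl member `C=C[CH2:3][CH2:9][O:8][C:6](=[S:4])SC`, and the acetoxy group in the 2-acetoxyethyl member `CS[C:6](=[S:4])[O:8][CH2:9][CH2:3]OC(C)=O`. In three of these a carbon stands on C3, and in the 2-acetoxyethyl member an oxygen does. The other two members are cyclic. The 2-oxocyclohexyl member `CS[C:6](=[S:4])[O:8][C@H:9]1[CH2:3]CCCC1=O` has a six-membered carbon ring, and the cyclobutyl member `CS[C:6](=[S:4])[O:8][CH:9]1CC[CH2:3]1` has a four-membered one. In both, C3 and C9 are ring atoms. In the 2-oxocyclohexyl member the carbonyl carbon stands on C9.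

How high is each barrier? Unless something else is named, an energy here is an electronic energy at ωB97M-V/def2-TZVP on geometries from B3LYP-D3(BJ)/def2-SVP in the gas phase, and a barrier is counted from the reactant at its lowest located minimum. In the calculation, the barrier in electronic energy above the reactant at its lowest located minimum at ωB97M-V/def2-TZVP//B3LYP-D3(BJ)/def2-SVP in the gas phase for the but-3-enyl member, 44.3 kcal/mol, and that for the 2-oxocyclohexyl member, 44.6 kcal/mol, are about the same. The cyclobutyl ring gives a barrier of 45.0 kcal/mol in electronic energy above the reactant at its lowest located minimum at ωB97M-V/def2-TZVP//B3LYP-D3(BJ)/def2-SVP in the gas phase for the cyclobutyl member. Of the two chains with halogen, the barrier in electronic energy above the reactant at its lowest located minimum at ωB97M-V/def2-TZVP//B3LYP-D3(BJ)/def2-SVP in the gas phase for the 3-chloropropyl member, 45.5 kcal/mol, is lower than that for the 3,3,3-trifluoropropyl member, 46.7 kcal/mol. The highest barrier in electronic energy above the reactant at its lowest located minimum at ωB97M-V/def2-TZVP//B3LYP-D3(BJ)/def2-SVP in the gas phase in the series is 49.2 kcal/mol, for the 2-acetoxyethyl member. The spread over the six is a range of 4.9 kcal/mol between the lowest and the highest value of the barrier in electronic energy above the reactant at its lowest located minimum at ωB97M-V/def2-TZVP//B3LYP-D3(BJ)/def2-SVP in the gas phase in the series.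

Which quantity goes with these numbers? The reaction energy is the one to ask about at the outset. In rising order of the reaction energy in electronic energy between the separate, relaxed molecules of the two sides at ωB97M-V/def2-TZVP//B3LYP-D3(BJ)/def2-SVP in the gas phase: the 2-oxocyclohexyl member, 8.1 kcal/mol; the but-3-enyl member, 9.2 kcal/mol; the 2-acetoxyethyl member, 11.5 kcal/mol; the 3-chloropropyl member, 13.6 kcal/mol, and the 3,3,3-trifluoropropyl member, 14.3 kcal/mol, about the same; the cyclobutyl member, 19.4 kcal/mol. Across the series the barrier in electronic energy above the reactant at its lowest located minimum at ωB97M-V/def2-TZVP//B3LYP-D3(BJ)/def2-SVP in the gas phase shows no usable straight-line relation with the reaction energy in electronic energy between the separate, relaxed molecules of the two sides at ωB97M-V/def2-TZVP//B3LYP-D3(BJ)/def2-SVP in the gas phase.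

The transition states themselves come next, and with them bond orders and charges: bond orders are Wiberg bond orders in the IAO basis and charges are IAO charges, at B3LYP-D3(BJ)/def2-SVP. As to the place on the path, the transition state is central in all six members. What stands out in the cyclobutyl member? There C9-O8 has covered 71% of the way to its product bond order at the transition state of the cyclobutyl member, and at the transition state of the cyclobutyl member, C9-O8 is further along than H3-C3. The other cyclic member has its own case: C9-O8 is further along than H3-C3 at the transition state of the 2-oxocyclohexyl member.

Now the charges, one atom at a time, beginning with C3, the atom that gives up H3. In rising order of the charge on C3 at the transition state: the 3,3,3-trifluoropropyl member, -0.33 e; the but-3-enyl member, -0.27 e, and the 3-chloropropyl member, -0.26 e, and the cyclobutyl member, -0.26 e, and the 2-oxocyclohexyl member, -0.25 e, about the same; the 2-acetoxyethyl member, -0.07 e. Does this charge go along with the barrier?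

Among the six members, in five of the nine pairs that differ in both, the lower barrier in electronic energy above the reactant at its lowest located minimum at ωB97M-V/def2-TZVP//B3LYP-D3(BJ)/def2-SVP in the gas phase goes with the more negative charge on C3 at the transition state, in the other four with the less negative: the two do not go one way together; in one further pair the barrier differs though that charge does not.

The other carbon of the new double bond is C9, the atom that gives up O8. In rising order of the charge on C9 at the transition state: the 2-acetoxyethyl member, -0.10 e; the 3,3,3-trifluoropropyl member, -0.06 e, and the 3-chloropropyl member, -0.06 e, and the but-3-enyl member, -0.05 e, about the same; the 2-oxocyclohexyl member, 0.02 e; the cyclobutyl member, 0.08 e. Does this charge go along with the barrier?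

Among the six members, in every pair that differs in both, the lower barrier in electronic energy above the reactant at its lowest located minimum at ωB97M-V/def2-TZVP//B3LYP-D3(BJ)/def2-SVP in the gas phase goes with the more positive charge on C9 at the transition state; in three further pairs the barrier differs though that charge does not.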